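Reading `N[C:9](=O)[NH:6][CH2:8]O>>[H]/[N:6]=[CH:8]\O.N[CH:9]=O` from the groups at the reacting atoms: C9 is a carbonyl carbon that carries an amino group and N6. N6 carries one hydrogen and C8. C8 carries a hydroxyl group, H8 and one further hydrogen. Drawn this way, `N[C:9](=O)[NH:6][CH2:8]O` is a urea with a hydroxymethyl group on N6, and this step takes it apart into two molecules. By its class are meant the steps of two public data sets, computed anew, that share its pattern of bonds formed, broken and changed in order between the same elements.

Bookkeeping for my own later use, starting with the hydrogen. C8-H8 breaks and C9-H8 forms, and those two changes carry H8 from one carbon to the other. C8 and C9 share no bond in any drawn structure; in the reactant they are linked through N6. N6-C9 breaks in the same step, and that cut is what separates the two products. C8-N6 rises to a double bond. That makes two bonds broken, one formed and one raised in order. None of the bonds to the hydroxyl group, the amino group or the carbonyl oxygen changes as drawn, and the second hydrogen on C8 and the hydrogen on N6 stay in place. Every species is drawn neutral, with no formal charge on any atom.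

What is new in the products: `[H]/[N:6]=[CH:8]\O` has the carbon-nitrogen double bond, and `N[CH:9]=O`, formamide, has the former H8 on C9 where the reactant had N6. At the saddle point the reacting atoms C8, N6, C9 and H8 form a ring of four atoms.

Counted from the minimum at the reactant end of the path: electronic energies, gas phase, geometries from B3LYP-D3(BJ)/def2-SVP throughout. This step's barrier reads 99.8 kcal/mol at M06-2X/def2-TZVP and 97.7 kcal/mol at ωB97M-V/def2-TZVP, a move by -2.1 kcal/mol. Among the 86 steps of its class computed alike the median move is -1.1 kcal/mol; between -2.0 kcal/mol and -0.3 kcal/mol lie eight of ten: this step lies under the lower end of that span. In eight of ten or more of these steps the class's median, added to the barrier at M06-2X/def2-TZVP, gave the barrier at ωB97M-V/def2-TZVP to within 0.9 kcal/mol: on a next step of the class computed alike allow for that much. On this step itself 99.8 kcal/mol with the median added gives 98.7 kcal/mol, 1.0 kcal/mol from the 97.7 kcal/mol at ωB97M-V/def2-TZVP: outside that allowance; without the median added the miss is 2.1 kcal/mol; this step is one of the 86 steps counted.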